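How high is the barrier for carrying a hydrogen from rhodium to the end carbon of an alkene? The step, from its first form to its last, is drawn here: `[RhH2+:3]<-1<-2(<-[P:8](C)(CC[P:1]1(C)C)C)(<-[CH:4]([C@H]([OH:5])[C@@H]1OCC(/C=C/CCC)=C1C(=O)O)=[CH2:2]2)<-[OH:6]C>>[RhH+:3]<-1([C@@H:4]([C@@H]([C@@H]2OCC(/C=C/CCC)=C2C(O)=O)[OH:5])[CH3:2])(<-[P:1](C)(C)CC[P:8]1(C)C)<-[OH:6]C`. As drawn, the step is an insertion of an alkene into one rhodium-hydrogen bond of a cationic dihydride. The alkene C4-C2 ends in a methylene carbon, C2, and at C4 it carries a carbinol carbon with the hydroxyl oxygen O5; that carbinol carbon joins a dihydrofuran ring bearing a pentenyl chain and a carboxylic acid group. At the start Rh3 carries bis(dimethylphosphino)ethane and methanol. The source of both energies and geometries is OrbMol v2, which is a neural network potential. At the start the alkene is already lined up with the bond from Rh3 to H3. The complex bears one positive charge, and no counterion was included. One arrangement of the ligands was computed.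

The forecast was made with the drawing, the kind of step and a note on the starting form in hand, and with no number. Its author reasoned that the compact, strongly donating diphosphine made the metal electron rich and loosened its hold on the alkene, and that the alignment left little to reorganise, so the saddle should come low and fairly early. A small addition was made for the crowding that the carbinol group brought to the forming secondary alkyl. For the overall energy, the gain of a strong carbon-hydrogen bond and a metal-carbon bond was weighed against an unsaturated five-coordinate product, only partly rescued by an agostic contact or the hydroxyl oxygen, and the verdict was a moderately downhill step. At the saddle, H3 was pictured as still bridged between the metal and C2, which argued for only a modest stretch from a normal hydride length.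

OrbMol v2 imitates ωB97M-V/def2-TZVPD, and a small network taught at this level on similar steps corrected its electronic energies. The electronic energies hold no zero-point energy, while a hydrogen moves in this step. Barriers start from the starting minimum, in gas-phase electronic energy. The path crosses a saddle point 2.1 kcal/mol above the start. The barrier is that of one starting conformer. The guess for the barrier, 7.0 kcal/mol, proved 4.9 kcal/mol too high. The second minimum sits 3.9 kcal/mol below the first. Crossing the saddle point again takes 6.0 kcal/mol for the reverse step. The forecast of -8.0 kcal/mol for the end minus the start was 4.1 kcal/mol too low. One barrier of the step, forward or back, is near the error of the method.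

The geometry follows the same path. C2-H3 forms while Rh3-H3 and Rh3-C2 turn into an agostic contact. Rh3-H3 is 1.57 Å at the start, 1.61 Å in the transition state and 1.84 Å at the end. For Rh3-H3 at the saddle point the forecast came to 1.66 Å, 0.05 Å too long. C2-H3 is 1.19 Å at the end. No length is given for C2-H3 in the transition structure, where the method is less sure. At the start Rh3-C2 is 2.25 Å, at the transition state 2.24 Å, at the end 2.32 Å. At the end H3 and C2 are held by Rh3 in an agostic contact, which the drawing leaves out. In the final drawing C2 is a methyl group on C4, and C4 sits on Rh3 beside the carbinol carbon. C4-C2 is 1.38 Å at the start, 1.42 Å at the transition state and 1.50 Å at the end. Rh3-C4 goes from 2.17 Å in the transition state to 2.08 Å at the end. The angle C4-Rh3-H3 reads about 85° in the transition state, against about 100° at the start and 70° at the end. The two phosphorus atoms of the chelate ring stay on the metal throughout. At the start Rh3-P8 is 2.38 Å, at the transition state 2.33 Å, at the end 2.24 Å. Rh3-P1 comes to 2.29 Å at the saddle point, against 2.26 Å at the start and 2.35 Å at the end. One further contact links the hydroxyl hydrogen of the methanol to the carbinol oxygen. H6···O5 reads 1.6 Å at the saddle, against 1.7 Å at the start and 1.6 Å at the end.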